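`Cl[C:3]#[N+:2][O-:9].O=C1C=C(Br)C(=O)[CH:6]=[CH:1]1`

C3 carries a chlorine atom and is triply bonded to N2, and N2 is bonded to O9; as drawn, N2 bears a formal positive charge and O9 a formal negative one. This chain of atoms is a nitrile oxide, `[O-:9][N+:2]#[C:3]Cl`. Its partner, `O=C1[CH:1]=[CH:6]C(=O)C(Br)=C1`, is a bromoquinone: a six-membered ring of carbon atoms with two carbonyl groups and two carbon-carbon double bonds. C1 and C6 are the two carbons of one of those double bonds; each bears one hydrogen, and each is bonded to a carbonyl carbon. The other double bond has the bromine atom on one of its carbons and a hydrogen on the other. The carbonyl carbon next to C6 is also bonded to the bromine-bearing carbon, whereas the carbonyl carbon next to C1 is bonded to the ring carbon that bears hydrogen. C1 and C6 therefore differ in their surroundings. C3 and O9 are the two ends of the chain C3, N2, O9, and C1 and C6 are the two ends of the ring double bond. The reaction as drawn is `Cl[C:3]#[N+:2][O-:9].O=C1C=C(Br)C(=O)[CH:6]=[CH:1]1>>O=C1C=C(Br)C(=O)[C@@H:6]2[O:9][N:2]=[C:3](Cl)[C@H:1]12`. Two bonds form, C3-C1 and O9-C6, in the same step. The product, `O=C1C=C(Br)C(=O)[C@@H:6]2[O:9][N:2]=[C:3](Cl)[C@H:1]12`, has a five-membered ring of C1, C3, N2, O9 and C6, fused to the six-membered ring at C1 and C6. In that product C3 keeps its chlorine atom, and the bromine-bearing double bond and both carbonyl groups stand as in the quinone. At the transition state the reacting atoms form a ring of five atoms. Each number in a solvent rests on single points at the gas-phase geometries, in electronic energy at B3LYP-D3(BJ)/def2-SVP, and is set against the gas phase; the barrier is counted from the complex of the two partners; up to 0.5 kcal/mol counts as about the same. For this cycloaddition the calculation gives a barrier of 9.0 kcal/mol in the gas phase. With the conductor-like model, acetonitrile raises the barrier by 0.4 kcal/mol; toluene raises it by 0.2 kcal/mol: both count as about the same as in the gas phase. With SMD, acetonitrile raises the barrier by 0.2 kcal/mol; toluene raises it by 0.3 kcal/mol: both count as about the same as in the gas phase. Which of the two continuum models is used, the conductor-like one or SMD, moves the barrier by no more than 0.5 kcal/mol for either solvent. The charges are IAO charges. The labelled atoms are, as drawn, C3, N2 and O9 of the nitrile oxide and C1 and C6 of the ring double bond; at them C3-C1 and O9-C6 form, C3-N2 drops to a double bond and C1-C6 drops to a single bond. Signs aside, the labelled atoms bear 0.21 e less charge at the transition state than at the reactant end of the path. Of every 100 steps computed alike whose labelled atoms bear over 0.10 e less charge, signs aside, at the transition state, acetonitrile in the conductor-like model lowers the barrier in 30, leaves it about the same in 35 and raises it in 35: this step is one of the 35 with about the same barrier; in SMD acetonitrile leaves this step's barrier about the same.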